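In `c1ccc([C:6]([CH:2]=[C:7]=[O:4])=[O:9])cc1.CS[C:3]#[CH:8]>>CS[c:3]1[c:7](=[O:4])[cH:2][c:6](-c2ccccc2)[o:9][cH:8]1`, C7 carries the ketene oxygen O4 and is joined to C2, and C2 is joined to C6. C6 bears the carbonyl oxygen O9 and the phenyl ring. On the alkyne, C3 carries the methylthio group and C8 carries a hydrogen. As drawn, from left to right, this step is a [4+2] cycloaddition of an alpha-oxoketene with an alkyne to a 4H-pyran-4-one. The bonds that form are O9-C8 and C7-C3. The product as drawn holds a six-membered ring, with O4 on C7 as its carbonyl oxygen.

The forecaster reasoned that C7 should be strongly electrophilic between two cumulated pi systems. The forecaster expected the sulfur group on C3 to make the alkyne a reasonably good partner for an electron-poor four-atom component. The forecaster thought O9 a weak nucleophile toward an alkyne carbon, and it reasoned that the barrier should therefore not be negligible. The forecaster reasoned that the step should release much energy, since two sigma bonds would come at the expense of one alkyne pi bond and one ketene pi bond. The forecaster argued that the conjugated product ring should be stabilised and that the cumulated ketene should be high in energy.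

The level is ωB97M-V/def2-TZVP//B3LYP-D3(BJ)/def2-SVP in the gas phase and the energies are given in electronic energy, unless something else is named; a barrier is counted from the separated molecules. The calculation arrives at a barrier in electronic energy above the separated molecules at ωB97M-V/def2-TZVP//B3LYP-D3(BJ)/def2-SVP in the gas phase that comes to 23.2 kcal/mol. The blind forecast of 19.0 kcal/mol for the barrier in electronic energy above the separated molecules at ωB97M-V/def2-TZVP//B3LYP-D3(BJ)/def2-SVP in the gas phase lies 4.2 kcal/mol under the calculated value.

This same saddle point can be quoted in other kinds of energy. With zero-point energy included, it stands at a barrier in electronic energy with zero-point energy above the separated molecules at ωB97M-V/def2-TZVP//B3LYP-D3(BJ)/def2-SVP in the gas phase that comes to 24.3 kcal/mol. Enthalpy brings a barrier in enthalpy above the separated molecules at ωB97M-V/def2-TZVP//B3LYP-D3(BJ)/def2-SVP in the gas phase that comes to 23.7 kcal/mol. The free energy then comes as a barrier in free energy (harmonic, 1 atm) above the separated molecules at ωB97M-V/def2-TZVP//B3LYP-D3(BJ)/def2-SVP in the gas phase that comes to 37.5 kcal/mol. The treatment of low modes after Grimme gives each vibration an entropy between that of a harmonic oscillator and that of a free rotor, nearer the rotor the softer the vibration, and it leaves zero-point energy and enthalpy harmonic. Under that treatment the saddle point has a barrier in free energy (low modes after Grimme, 1 atm) above the separated molecules at ωB97M-V/def2-TZVP//B3LYP-D3(BJ)/def2-SVP in the gas phase that comes to 38.0 kcal/mol. A change of standard state leads to a barrier in free energy (harmonic, 1 M) above the separated molecules at ωB97M-V/def2-TZVP//B3LYP-D3(BJ)/def2-SVP in the gas phase that comes to 35.6 kcal/mol. The low-mode counterpart is a barrier in free energy (low modes after Grimme, 1 M) above the separated molecules at ωB97M-V/def2-TZVP//B3LYP-D3(BJ)/def2-SVP in the gas phase that comes to 36.1 kcal/mol.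

All of these counts began at the separated molecules. The two partners also form a complex, and the count can begin there instead. From that complex the calculation has a barrier in electronic energy above the complex of the two partners at ωB97M-V/def2-TZVP//B3LYP-D3(BJ)/def2-SVP in the gas phase that comes to 26.6 kcal/mol. The same zero carries a barrier in free energy (harmonic, 1 M) above the complex of the two partners at ωB97M-V/def2-TZVP//B3LYP-D3(BJ)/def2-SVP in the gas phase that comes to 31.6 kcal/mol. Counted from the complex of the two partners the barrier in electronic energy at B3LYP-D3(BJ)/def2-SVP in the gas phase is 5.8 kcal/mol higher than counted from the separated molecules. One caution: in a basis of this size each partner borrows the other's basis functions once the two are close, which lowers the complex and the transition state by a few kcal/mol against the separated molecules (basis-set superposition).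

Where does the step lead? The path ends with a reaction energy in electronic energy between the minima at the two ends of the path at B3LYP-D3(BJ)/def2-SVP in the gas phase that comes to -58.1 kcal/mol. The step delivers a reaction energy in electronic energy between the minima at the two ends of the path at ωB97M-V/def2-TZVP//B3LYP-D3(BJ)/def2-SVP in the gas phase that comes to -52.6 kcal/mol. The two sides show a reaction energy in electronic energy between the separate, relaxed molecules of the two sides at ωB97M-V/def2-TZVP//B3LYP-D3(BJ)/def2-SVP in the gas phase that comes to -56.1 kcal/mol. The blind forecast of -57.0 kcal/mol for the reaction energy in electronic energy between the separate, relaxed molecules of the two sides at ωB97M-V/def2-TZVP//B3LYP-D3(BJ)/def2-SVP in the gas phase lies 0.9 kcal/mol under the calculated value and counts as a hit.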